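I read the drawing first, beginning with what sits on the reacting atoms. The step as drawn is `CS/[CH:8]=[CH:9]/[CH:3]=[CH2:1].C1COC([CH:4]=[O:5])O1>>CS[C@@H:8]1[CH:9]=[CH:3][CH2:1][O:5][C@H:4]1C1OCCO1`. A methylthio group sits on C8, at one end of the four-carbon chain. C1 is the other end, a bare methylene. C4 is the aldehyde carbon and O5 is its oxygen. C4 also carries a five-membered ring with two oxygens in it.

Now I commit to the bonds. C8-C4 forms. C1-O5 forms. C9-C3 rises to a double bond. C8-C9 drops to a single bond. C3-C1 drops to a single bond. C4-O5 drops to a single bond. The new ring holds C8, C9, C3, C1, O5 and C4, so it has six atoms.

As drawn, from left to right, this step is a hetero-Diels-Alder reaction of a diene with a heterodienophile.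

Before any number, I set down the blind forecast. The forecaster reasoned that the methylthio group would make the diene electron-rich. It reasoned that the acetal group on C4 would keep the carbonyl carbon electrophilic. It thought that an aldehyde should face a lower barrier than an all-carbon partner, because the polarized carbonyl would pair well with the diene. For the energy of the step, it reasoned that two pi bonds would be traded for two sigma bonds. It thought that the strong carbonyl pi bond would make the step less exothermic than a carbon-only case.

Now I need a barrier. Unless something else is named, barriers are counted from the separated molecules and given in electronic energy, in the gas phase, at ωB97M-V/def2-TZVP//B3LYP-D3(BJ)/def2-SVP.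

The calculation arrives at a barrier that comes to 20.5 kcal/mol in electronic energy above the separated molecules at ωB97M-V/def2-TZVP//B3LYP-D3(BJ)/def2-SVP in the gas phase.

The blind forecast of 23.0 kcal/mol for the barrier in electronic energy above the separated molecules at ωB97M-V/def2-TZVP//B3LYP-D3(BJ)/def2-SVP in the gas phase lies 2.5 kcal/mol over the calculated value.

I keep the geometries and change the method. With the saddle point and the minima on both sides kept as optimised at B3LYP-D3(BJ)/def2-SVP, the barrier in electronic energy above the separated molecules in the gas phase comes to 13.4 kcal/mol at B3LYP-D3(BJ)/def2-SVP, 19.6 kcal/mol at B3LYP-D3(BJ)/def2-TZVP, 11.6 kcal/mol at PBE0-D3(BJ)/def2-SVP, 20.8 kcal/mol at ωB97X-D/6-311+G(d,p) and 20.5 kcal/mol at ωB97M-V/def2-TZVP.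

I measure each change against the geometry's own level. I start with the same functional and the other basis set. From B3LYP-D3(BJ)/def2-SVP to B3LYP-D3(BJ)/def2-TZVP//B3LYP-D3(BJ)/def2-SVP the barrier, counted from the separated molecules, rises by 6.2 kcal/mol; both barriers are in electronic energy in the gas phase. Next I change the functional. From B3LYP-D3(BJ)/def2-SVP to PBE0-D3(BJ)/def2-SVP//B3LYP-D3(BJ)/def2-SVP the barrier, counted from the separated molecules, falls by 1.8 kcal/mol; both barriers are in electronic energy in the gas phase. One more pair remains. From B3LYP-D3(BJ)/def2-SVP to ωB97X-D/6-311+G(d,p)//B3LYP-D3(BJ)/def2-SVP the barrier, counted from the separated molecules, rises by 7.4 kcal/mol; both barriers are in electronic energy in the gas phase.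

Solvent comes last. Going from the gas phase to a conductor-like polarizable continuum model of toluene at B3LYP-D3(BJ)/def2-SVP, in electronic energy, raises the barrier, counted from the separated molecules, by 1.9 kcal/mol. With the same solvent and another model, going from the gas phase to the SMD (solvation model based on density) continuum model of toluene at B3LYP-D3(BJ)/def2-SVP, in electronic energy, raises the barrier, counted from the separated molecules, by 2.0 kcal/mol. Now I turn to the other solvent. Going from the gas phase to a conductor-like polarizable continuum model of acetonitrile at B3LYP-D3(BJ)/def2-SVP, in electronic energy, raises the barrier, counted from the separated molecules, by 3.3 kcal/mol. With its second model, going from the gas phase to the SMD (solvation model based on density) continuum model of acetonitrile at B3LYP-D3(BJ)/def2-SVP, in electronic energy, raises the barrier, counted from the separated molecules, by 3.3 kcal/mol.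

Where does the step lead?

The step has a -23.2 kcal/mol reaction energy in electronic energy between the minima at the two ends of the path at B3LYP-D3(BJ)/def2-SVP in the gas phase.

It also has a -26.9 kcal/mol reaction energy in electronic energy between the minima at the two ends of the path at ωB97M-V/def2-TZVP//B3LYP-D3(BJ)/def2-SVP in the gas phase.

The calculation adds a -30.7 kcal/mol reaction energy in electronic energy between the separate, relaxed molecules of the two sides at ωB97M-V/def2-TZVP//B3LYP-D3(BJ)/def2-SVP in the gas phase.

The blind forecast of -21.0 kcal/mol for the reaction energy in electronic energy between the separate, relaxed molecules of the two sides at ωB97M-V/def2-TZVP//B3LYP-D3(BJ)/def2-SVP in the gas phase lies 9.7 kcal/mol over the calculated value.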